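`CS[CH:9]=[C:1]=O.CC(C)[CH:2]=[O:4]>>CS[C@@H:9]1[C:1](=O)[O:4][C@H:2]1C(C)C`

`O=[C:1]=[CH:9]F.CC(C)[CH:2]=[O:4]>>CC(C)[C@H:2]1[C@H:9](F)[C:1](=O)[O:4]1`

One class holds both reactions shown: taken from left to right as drawn, either one is a [2+2] cycloaddition of a ketene with a carbonyl compound to a beta-lactone.

The aldehyde on the left-hand side is the same in the methylthio member and the fluoro member: C2 carries an isopropyl group and a hydrogen and is double-bonded to O4. Its partner in each reaction is a ketene, in which C9 is double-bonded to C1. On the right-hand side of each stands a single molecule, a beta-lactone, whose four-membered ring contains C9, C1, O4 and C2 in that order. The bond changes are the same in both reactions: C9-C2 and C1-O4 are new bonds, C9-C1 drops to a single bond, and C2-O4 drops to a single bond. The right-hand side draws C9 and C2 as stereocentres. The one group that is changed stands on C9: the methylthio member has a methylthio group there, joined through its sulfur atom, and the fluoro member has a fluorine atom. On the left-hand side, the group sits directly on the terminal ketene carbon, an atom whose bonds change. On the right-hand side, it sits on that same atom, now a ring carbon bonded to both C1 and C2.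

Neither the kind of energy nor the level changes: each number is an electronic reaction energy at B3LYP-D3(BJ)/def2-SVP; reactants and products keep their gas-phase structures, and the solvent model is applied to these in a single-point calculation; two reaction energies within 1.0 kcal/mol of each other are too close to call; otherwise the more negative one is named as the lower; a reaction energy is, for both members, the difference between the separate, relaxed molecules of the two sides, left-hand side subtracted from right-hand side. The methylthio member's reaction energy in the gas phase amounts to -32.2 kcal/mol, the fluoro member's to -44.5 kcal/mol: the fluoro member is lower in reaction energy by 12.3 kcal/mol. Taken in a conductor-like polarizable continuum model of acetonitrile, the reaction energy is -32.9 kcal/mol in the methylthio member's case and -44.8 kcal/mol in the fluoro member's: a difference of 11.9 kcal/mol, and the fluoro member lies lower. The difference, the fluoro member's reaction energy less the methylthio member's, is what a formal exchange would cost or give: the fluoro member's reaction forwards together with the methylthio member's backwards. Putting the conductor-like model of acetonitrile in place of the gas phase shifts the methylthio member's reaction energy by -0.7 kcal/mol and the fluoro member's by -0.3 kcal/mol; that takes the difference from -12.3 kcal/mol to -11.9 kcal/mol: a change of 0.4 kcal/mol. In this class, where 461 pairs of 357 reactions are counted, one reaction energy shifts by 0.5 kcal/mol and a pair's difference by 0.3 kcal/mol (median sizes); in eight pairs out of ten the difference changes by 0.8 kcal/mol at most; of 393 pairs with a lower member in the gas phase, that member is still the lower in the conductor-like model of acetonitrile in 383, the other one in none, and the call is too close in 10; that count includes this pair. Given a further pair from this class, take the difference in the conductor-like model of acetonitrile to be its value in the gas phase: within 0.8 kcal/mol of that value eight times out of ten; of the 393 ranked pairs the ranking survives in 383; for a single reaction energy the median shift is 0.5 kcal/mol, above the difference's 0.3 kcal/mol yet under two times that; the accuracy of the continuum model is not what these counts test. For this pair the rule is off by 0.4 kcal/mol, a miss within the 0.8 kcal/mol that covers eight pairs in ten; the ranking is the same both times: the fluoro member lies lower in the gas phase and in the conductor-like model of acetonitrile.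

How often such an estimate holds was counted on some computed cases of the class; for further cases it may hold less often.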